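`Fc1cc(F)cc([C:9]2=[CH:6][C@@H:2]3O[C@H:3]2[CH:5]=[CH:4]3)c1>>Fc1cc(F)cc([C:9]#[CH:6])c1.o1[cH:2][cH:4][cH:5][cH:3]1`

`CC(C)O[C:9]1=[CH:6][C@H:2]2O[C@@H:3]1[CH:5]=[CH:4]2>>CC(C)O[C:9]#[CH:6].o1[cH:2][cH:4][cH:5][cH:3]1`

Each of the two reactions drawn here, read from left to right, is a retro-Diels-Alder loss of an alkyne from a 7-oxanorbornadiene to a furan.

The bicyclic core is the same in the 3,5-difluorophenyl member and the isopropoxy member. Six carbons, C2, C4, C5, C3, C9 and C6, make a ring with two double bonds, C4-C5 and C9-C6. An oxygen bridges C2 and C3, the two ring-junction carbons, and each of these carries one hydrogen, as does C6.

Two bonds break in both reactions, C2-C6 and C3-C9, and no new bond joins atoms that were apart. The oxygen stays on C2 and C3, so that oxygen and the carbons C2, C4, C5 and C3 remain as a five-membered ring. In that ring C2-C4 and C5-C3 rise to double bonds and C4-C5 drops to a single bond, which gives the furan as drawn. C6 and C9 leave as one unit: C9-C6, a double bond in the reactant, is the triple bond of the alkyne.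

One group is changed, the one on C9, so it sits directly on a reacting atom, the carbon that loses its bond to C3. The 3,5-difluorophenyl member has a benzene ring there, joined through a ring carbon, with its two fluorines further off on that ring. The isopropoxy member has an oxygen on C9, and that oxygen carries the isopropyl group.

Both members give the same furan. Each gives a terminal alkyne, with the hydrogen on C6 and the member's own group on C9.

Both kinds of energy are asked on one set of geometries, optimised at B3LYP-D3(BJ)/def2-SVP, with the harmonic frequencies from there; gaps of 1.0 kcal/mol or less are left uncalled; both members' barriers are counted from the reactant at its lowest located minimum; the level and the medium stay the same throughout: B3LYP-D3(BJ)/def2-SVP, in the gas phase; the free energies are for 298.15 K, each molecule taken as an ideal gas at 1 atm.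

In electronic energy the calculation gives 35.0 kcal/mol for the 3,5-difluorophenyl member and 42.6 kcal/mol for the isopropoxy member, a gap of 7.6 kcal/mol with the 3,5-difluorophenyl member as the lower.

In free energy the barrier is 30.9 kcal/mol for the 3,5-difluorophenyl member and 38.8 kcal/mol for the isopropoxy member: the two lie 7.9 kcal/mol apart, and the 3,5-difluorophenyl member has the lower barrier.

From electronic energy to free energy the 3,5-difluorophenyl member's barrier moves by -4.1 kcal/mol and the isopropoxy member's by -3.8 kcal/mol: the gap (the isopropoxy member's barrier less the 3,5-difluorophenyl member's) goes from +7.6 kcal/mol to +7.9 kcal/mol and so moves by 0.3 kcal/mol.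

Among 202 counted pairs that 157 reactions of the class form, barriers move by 3.7 kcal/mol in the median, gaps by 0.2 kcal/mol, each taken without its sign; in eight of ten pairs the gap moves by 0.5 kcal/mol at most; 95 of the pairs have a gap that is called in electronic energy: in free energy the order is kept in 82 of these, turned round in none and too close to call in 13; this pair is one of those counted.

For a further pair of this class, take the gap in electronic energy as the estimate of the gap in free energy, usually to within 0.5 kcal/mol; a single barrier is another matter: its median move, 3.7 kcal/mol, is at least twice the gap's, 0.2 kcal/mol; none of these numbers says how accurate the harmonic treatment is.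

With 0.3 kcal/mol, the move of this pair's gap lies within the 0.5 kcal/mol that eight of ten keep; the pair's order holds: the 3,5-difluorophenyl member has the lower barrier in electronic energy and in free energy.

How often such an estimate holds was counted on some computed cases of the class; for further cases it may hold less often.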